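Which bonds have to be made and which broken in `C[Si](C)(C)/[CH:4]=[CH:1]/[CH:5]=[CH2:8].FC(F)[CH:3]=[O:2]>>C[Si](C)(C)[C@@H:4]1[CH:1]=[CH:5][CH2:8][O:2][C@@H:3]1C(F)F`? C4-C3 and C8-O2 are the new bonds. C3-O2 drops to a single bond, C4-C1 drops to a single bond, C5-C8 drops to a single bond, and C1-C5 rises to a double bond. The trimethylsilyl group stands on C4, the difluoromethyl group on C3, and the product carries a ring of six atoms that contains O2.

The step drawn here, read from left to right, is a hetero-Diels-Alder reaction of a diene with a heterodienophile.

The saddle point and the minima on both sides were optimised at B3LYP-D3(BJ)/def2-SVP in the gas phase; every other level here is a single point on those geometries. At the saddle point the reacting atoms form a ring of six atoms, and the transition state is endo.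

What has to be known now? How high does the saddle point stand, what is the reaction energy, and how far do these two numbers depend on the level? Energies are given in electronic energy at B3LYP-D3(BJ)/def2-SVP in the gas phase and a barrier is counted from the separated molecules, unless something else is named. The calculation gives a barrier of 12.1 kcal/mol in electronic energy above the separated molecules at B3LYP-D3(BJ)/def2-SVP in the gas phase. Beside it stands a reaction energy that comes to -34.4 kcal/mol in electronic energy between the separate, relaxed molecules of the two sides at B3LYP-D3(BJ)/def2-SVP in the gas phase.

A sceptic does not stop at one level. What happens when only the basis set changes? On those geometries the next level yields a barrier of 18.2 kcal/mol in electronic energy above the separated molecules at B3LYP-D3(BJ)/def2-TZVP//B3LYP-D3(BJ)/def2-SVP in the gas phase, next to a reaction energy that comes to -23.4 kcal/mol in electronic energy between the separate, relaxed molecules of the two sides at B3LYP-D3(BJ)/def2-TZVP//B3LYP-D3(BJ)/def2-SVP in the gas phase. From B3LYP-D3(BJ)/def2-SVP to B3LYP-D3(BJ)/def2-TZVP//B3LYP-D3(BJ)/def2-SVP the barrier, counted from the separated molecules, rises by 6.1 kcal/mol; both barriers are in electronic energy in the gas phase.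

What does a second functional give, taken with two basis sets? On the same geometries one level yields a barrier of 16.9 kcal/mol in electronic energy above the separated molecules at M06-2X/6-311+G(d,p)//B3LYP-D3(BJ)/def2-SVP in the gas phase, next to a reaction energy that comes to -34.9 kcal/mol in electronic energy between the separate, relaxed molecules of the two sides at M06-2X/6-311+G(d,p)//B3LYP-D3(BJ)/def2-SVP in the gas phase. From B3LYP-D3(BJ)/def2-SVP to M06-2X/6-311+G(d,p)//B3LYP-D3(BJ)/def2-SVP the barrier, counted from the separated molecules, rises by 4.8 kcal/mol; both barriers are in electronic energy in the gas phase. The other level brings a barrier of 19.0 kcal/mol in electronic energy above the separated molecules at M06-2X/def2-TZVP//B3LYP-D3(BJ)/def2-SVP in the gas phase, next to a reaction energy that comes to -33.0 kcal/mol in electronic energy between the separate, relaxed molecules of the two sides at M06-2X/def2-TZVP//B3LYP-D3(BJ)/def2-SVP in the gas phase. From B3LYP-D3(BJ)/def2-SVP to M06-2X/def2-TZVP//B3LYP-D3(BJ)/def2-SVP the barrier, counted from the separated molecules, rises by 6.9 kcal/mol; both barriers are in electronic energy in the gas phase.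

Which way does the barrier shift when the basis set stays that of the geometry's own level and only the functional changes? On those geometries one such level brings a barrier of 10.4 kcal/mol in electronic energy above the separated molecules at PBE0-D3(BJ)/def2-SVP//B3LYP-D3(BJ)/def2-SVP in the gas phase, next to a reaction energy that comes to -42.8 kcal/mol in electronic energy between the separate, relaxed molecules of the two sides at PBE0-D3(BJ)/def2-SVP//B3LYP-D3(BJ)/def2-SVP in the gas phase. From B3LYP-D3(BJ)/def2-SVP to PBE0-D3(BJ)/def2-SVP//B3LYP-D3(BJ)/def2-SVP the barrier, counted from the separated molecules, falls by 1.7 kcal/mol; both barriers are in electronic energy in the gas phase. The remaining level brings a barrier of 16.2 kcal/mol in electronic energy above the separated molecules at ωB97X-D/def2-SVP//B3LYP-D3(BJ)/def2-SVP in the gas phase, next to a reaction energy that comes to -39.2 kcal/mol in electronic energy between the separate, relaxed molecules of the two sides at ωB97X-D/def2-SVP//B3LYP-D3(BJ)/def2-SVP in the gas phase. From B3LYP-D3(BJ)/def2-SVP to ωB97X-D/def2-SVP//B3LYP-D3(BJ)/def2-SVP the barrier, counted from the separated molecules, rises by 4.1 kcal/mol; both barriers are in electronic energy in the gas phase.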